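Question: what changes between the two sides of the step `C[C@@H:3](C(F)(F)C(F)(F)F)/[CH:9]=[CH:7]\[CH:8]=[CH2:6]>>C/[C:3](C(F)(F)C(F)(F)F)=[CH:9]/[CH:7]=[CH:8]\[CH3:6]`, and what is its barrier? The step drawn here, read from left to right, is a [1,5]-sigmatropic hydrogen shift. The bond to be made is H3-C6 and the bond to be broken is H3-C3. H3 starts on C3 and ends on C6, the two ends of a chain of five carbons: C3, C9, C7, C8 and C6. The reactant is an open-chain fluorinated diene. C3 is a saturated stereocentre with four different groups: H3, a methyl group, a pentafluoroethyl group and C9. The diene runs from C9 to C6, with double bonds drawn at C9-C7 and C8-C6 and a single bond at C7-C8. C9, C7 and C8 each bear one hydrogen, and C6 is a methylene end with two. Across C9-C7, C3 and C8 stand cis. Four further bonds change their order along the chain. C3-C9 rises to a double bond, C9-C7 drops to a single bond, C7-C8 rises to a double bond, and C8-C6 drops to a single bond. The methyl and pentafluoroethyl groups stay on C3, and no bond within them changes. The product is again an open-chain diene, with its new double bonds at C3-C9 and C7-C8. C3 now bears no hydrogen and is no longer a stereocentre; C6, with the former H3, is a new methyl group, and across C7-C8 the carbons C9 and C6 stand cis. Geometries from B3LYP-D3(BJ)/def2-SVP; on them electronic energies in the gas phase, barriers from the reactant at its lowest located minimum. This step's barrier reads 37.5 kcal/mol at B3LYP-D3(BJ)/def2-SVP and 40.2 kcal/mol at B3LYP-D3(BJ)/def2-TZVP, a move by +2.7 kcal/mol. Its class, 502 steps computed alike, has a median of +1.4 kcal/mol for that change, with eight of ten from +0.7 kcal/mol to +1.9 kcal/mol: this step lies over the upper end of that span. Add the class's median to a barrier at B3LYP-D3(BJ)/def2-SVP: in eight of ten or more of these steps the sum lay within 0.7 kcal/mol of the barrier at B3LYP-D3(BJ)/def2-TZVP; on a next step of the class allow for as much. For this step the sum did not come within the allowance: 38.9 kcal/mol, 1.3 kcal/mol from its barrier at B3LYP-D3(BJ)/def2-TZVP.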